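Look at this step with me, and keep the drawing in front of you: `N#CC[N:4]=[N+:2]=[N-:6].C[C:5]#[C:3]Cc1ccccc1>>C[c:5]1[n:6][n:2][n:4](CC#N)[c:3]1Cc1ccccc1`. The forecaster pictured the three nitrogens of the azide adding across the triple bond in one concerted event. As drawn, from left to right, this step is a 1,3-dipolar cycloaddition of an azide to an alkyne. Partner A is `N#CC[N:4]=[N+:2]=[N-:6]`, which bears N2, N4 and N6, and partner B is `C[C:5]#[C:3]Cc1ccccc1`, which bears C3 and C5.

Before going further, read off what the drawing gives you for free. The azide chain runs from N4 through N2 to N6. N4 carries the cyanomethyl group, and N6 is the open end of the chain. The triple bond joins C3 and C5. C3 carries the benzyl group and C5 carries the methyl group. Two bonds form, N4-C3 and N6-C5, and no bond breaks. In the product, three nitrogens and two carbons make up a ring of five atoms.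

So what would you ask first, with only these structures to go on? You would ask what has to be paid for. The forecaster reasoned that the cost would come from bending the linear azide and bending back the alkyne substituents. It expected a further cost from repulsion of the filled pi systems before any new overlap paid off.

Would the substituents change that picture? The forecaster judged the cyanomethyl group on N4 to be electron withdrawing. It reasoned that this group would help the azide accept electron density from the alkyne. The methyl and benzyl groups were expected to activate nothing. The forecaster concluded that the cyanomethyl group should nudge the barrier down slightly from that of a plain unactivated alkyne.

What about the two forming bonds? The forecaster reasoned that the terminal N6 would be the smaller end, and mistook it for the more nucleophilic end, which in an azide is the substituted nitrogen, here N4. It expected N6-C5 to be the shorter bond at the transition state, and it expected N4-C3 to sit at a longer distance.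

And what would the transition state look like? The forecaster reasoned that ring formation would release a great deal of energy. It concluded that the transition state should be early, with both forming bonds still long and the alkyne only partly bent.

Now turn to the calculation, and take the questions one at a time. Begin with the distances, and begin with the bond at the benzyl-bearing carbon. The optimised structure has N4-C3 measuring 2.28 Å at the transition state. The forecast of 2.28 Å for N4-C3 proved exactly right, which counts as a hit.

Now the bond at the methyl-bearing carbon. In the same structure you find N6-C5 measuring 2.09 Å. The forecast of 2.18 Å for N6-C5 proved 0.09 Å too long, which counts as a hit. Set side by side, N6-C5 at the transition state, 2.09 Å, is shorter than N4-C3, 2.28 Å. For comparison, the product has N4-C3 measuring 1.37 Å at the product end of the path and N6-C5 measuring 1.37 Å.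

How far have the two new bonds come at the saddle point? You need a yardstick for that. By bond order is meant the Wiberg bond order in the IAO basis, by charge the IAO charge, at B3LYP-D3(BJ)/def2-SVP. The calculation assigns an N4-C3 bond order of 0.24 at the transition state and an N6-C5 bond order of 0.33. Look also at the azide chain and the triple bond, where you find an N2-N6 bond order of 2.09 and a C3-C5 bond order of 2.45. N4-C3 stands at 20% of its change in bond order, and N6-C5 stands at 25% of its change in bond order. On average the two forming bonds stand at 22% of their change in bond order. The two forming bonds come with a synchronicity of 0.88 at the transition state. The blind forecast that the transition state would be early holds: the saddle point is early. And the path as a whole? Along the path the bonds change in one stage.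

That leaves the energies, so let us fix the ground rules. Unless something else is named, barriers are counted from the separated molecules and given in electronic energy, in the gas phase, at ωB97M-V/def2-TZVP//B3LYP-D3(BJ)/def2-SVP. Start with the price of distortion, the first thing you asked about. The electronic distortion energy of partner B at B3LYP-D3(BJ)/def2-SVP in the gas phase, 10.5 kcal/mol, is smaller than that of partner A, 19.7 kcal/mol. Against that stands an electronic interaction energy of -20.2 kcal/mol between the two distorted partners at the transition state at B3LYP-D3(BJ)/def2-SVP in the gas phase. The 19.7 kcal/mol of electronic energy to distort partner A, the 10.5 kcal/mol of electronic energy to distort partner B and the electronic interaction energy of -20.2 kcal/mol between them add up to the barrier of 10.0 kcal/mol in electronic energy above the separated molecules at B3LYP-D3(BJ)/def2-SVP in the gas phase.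

What about the step from one end to the other? Across the step as drawn, the calculation has a -76.6 kcal/mol reaction energy at ωB97M-V/def2-TZVP//B3LYP-D3(BJ)/def2-SVP in the gas phase, in electronic energy, between the separate, relaxed molecules of the two sides.

Next, the medium. You can try two solvents here, and the first is toluene. At B3LYP-D3(BJ)/def2-SVP, in electronic energy, the SMD (solvation model based on density) continuum model of toluene in place of the gas phase raises the barrier, counted from the separated molecules, by 1.4 kcal/mol. The second is acetonitrile. At B3LYP-D3(BJ)/def2-SVP, in electronic energy, the SMD (solvation model based on density) continuum model of acetonitrile in place of the gas phase raises the barrier, counted from the separated molecules, by 3.0 kcal/mol.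

Finally, back to the gas phase and the question we began with: how high is the barrier? The barrier in electronic energy above the separated molecules in the gas phase, always with the saddle point and the minima on both sides as optimised at B3LYP-D3(BJ)/def2-SVP, comes to 10.0 kcal/mol at B3LYP-D3(BJ)/def2-SVP, 8.4 kcal/mol at B3LYP-D3(BJ)/6-31G(d), 15.8 kcal/mol at M06-2X/6-311+G(d,p), 18.8 kcal/mol at ωB97X-D/def2-TZVP and 16.4 kcal/mol at ωB97M-V/def2-TZVP. The blind forecast of 26.0 kcal/mol for the barrier in electronic energy above the separated molecules at ωB97M-V/def2-TZVP//B3LYP-D3(BJ)/def2-SVP in the gas phase proved 9.6 kcal/mol too high.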